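`CC(C)C[S@@:1]([S:9][CH3:8])=[O:3]>>[CH2:8]=[S:9].CC(C)C[S:1][OH:3]`

`Brc1ccc([S@:1]([S:9][CH3:8])=[O:3])cc1>>[CH2:8]=[S:9].Brc1ccc([S:1][OH:3])cc1`

One class holds both reactions shown: taken from left to right as drawn, either one is a syn elimination of a thiosulfinate over five centres, giving a thiocarbonyl compound and a sulfenic acid.

One group separates the two: the isobutyl member has an isobutyl group on S1 where the 4-bromophenyl member has a 4-bromophenyl group. Left-hand side of each reaction: one molecule, a thiosulfinate, with S1 bonded to that group, to O3 and to S9; S9 carries the methyl carbon C8, and H8 is one of the three hydrogens on C8. Right-hand side: two molecules. One is the thiocarbonyl compound, made of C8 and S9, identical for both members. The other is the sulfenic acid, in which S1 holds the group and O3, and O3 holds the former H8. The bond changes as drawn are the same in both reactions. New on the right-hand side: H8-O3. Gone from it: H8-C8 and S9-S1. C8-S9 rises to a double bond. S1-O3 drops to a single bond. The changed group sits on S1 on both sides, directly on an atom whose bonds change. In the isobutyl member, S1 is bonded to the methylene carbon of the group; in the 4-bromophenyl member, to a ring carbon, with the bromine at the ring position opposite that carbon.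

The reaction energies compared are electronic ones, for the gas phase; both reaction energies are defined alike: the difference between the separate, relaxed molecules of the two sides, with the left-hand side subtracted; reaction energies are ranked with their signs, the more negative being the lower, and not ranked at 1.0 kcal/mol or less apart; the structures of reactants and products were optimised once, at B3LYP-D3(BJ)/def2-SVP, and both levels use them. The reaction energies at B3LYP/def2-SVP are 15.7 kcal/mol (the isobutyl member) and 13.8 kcal/mol (the 4-bromophenyl member), so that the 4-bromophenyl member lies 1.9 kcal/mol lower. The isobutyl member has a reaction energy of 21.5 kcal/mol at B3LYP-D3(BJ)/def2-SVP, the 4-bromophenyl member one of 20.7 kcal/mol: too close to call, the difference being 0.8 kcal/mol. The difference, the 4-bromophenyl member's reaction energy less the isobutyl member's, is what a formal exchange would cost or give: the 4-bromophenyl member's reaction forwards together with the isobutyl member's backwards. From B3LYP/def2-SVP to B3LYP-D3(BJ)/def2-SVP, +5.8 kcal/mol is the shift of the isobutyl member's reaction energy and +6.9 kcal/mol that of the 4-bromophenyl member's; that takes the difference from -1.9 kcal/mol to -0.8 kcal/mol: a change of 1.1 kcal/mol. From 51 reactions of this class 64 pairs were formed and counted: the median shift of a reaction energy is 6.9 kcal/mol in size, the median change of a difference 0.6 kcal/mol; eight in ten differences change by 1.0 kcal/mol or less; 53 pairs can be ranked at B3LYP/def2-SVP, and at B3LYP-D3(BJ)/def2-SVP the ranking is unchanged in 49, reversed in none and lost, as too close, in 4; that count includes this pair. If the pair is a new one of this class, no correction is applied: the difference at B3LYP/def2-SVP is taken over at B3LYP-D3(BJ)/def2-SVP, and eight times out of ten that misses by 1.0 kcal/mol or less; in 49 of the 53 ranked pairs the lower member stays the same; single reaction energies are shifted at least twice as much, 6.9 kcal/mol against 0.6 kcal/mol in the median; the accuracy of either level is not what these counts test. This pair's own difference changes by 1.1 kcal/mol between the two settings, outside the rule's 1.0 kcal/mol; at B3LYP/def2-SVP the lower reaction energy belongs to the 4-bromophenyl member; at B3LYP-D3(BJ)/def2-SVP the call is too close.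

How often such an estimate holds was counted on some computed cases of the class; for further cases it may hold less often.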